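How far along its path does the saddle point of the step `[CH:6]#[N+:7][CH2-:4].C[C:9](C)=[N:3]CC#N>>C[C:9]1(C)[CH:6]=[N:7][CH2:4][N:3]1CC#N` lie, and where does it stand among the steps of its class?

Two bonds have to be made, C6-C9 and C4-N3, and no bond has to be broken outright. C9-N3, a double bond in the imine, drops to a single bond. The step drawn here, read from left to right, is a 1,3-dipolar cycloaddition of a nitrile ylide to an imine.

The ylide is a chain of three heavy atoms: C6, N7 and C4. C6 carries one hydrogen and, as drawn, is triply bonded to N7. N7 bears the formal positive charge and has no group of its own. C4 is a methylene end with the formal negative charge. Nothing but hydrogen sits on the two carbon ends of this chain.

The imine has its double bond between C9 and N3. C9 carries two methyl groups and no hydrogen. N3 carries a cyanomethyl group, a methylene joined to N3 on one side and to a cyano group on the other. The cyano group stands one atom away from N3, and none of its bonds appears among those that change.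

The new bond C6-C9 joins the hydrogen-bearing end of the ylide to the carbon of the imine with the two methyl groups. The new bond C4-N3 joins the methylene end of the ylide to the imine nitrogen, which bears the cyanomethyl group. Each end of the ylide thus meets one end of the imine double bond.

The product contains a five-membered ring, which runs C9, C6, N7, C4, N3 and back to C9. The ring holds three carbons and two nitrogens. In it, C9 has four neighbours: its two methyl groups, C6 and N3. C6 keeps its hydrogen and is doubly bonded to N7, and this is the one double bond of the ring. C4 is still a methylene, now standing between N7 and N3. N3 keeps its cyanomethyl group and is singly bonded to C9 and C4. The formal charges of the ylide have no counterpart in the product, which is drawn neutral at every atom.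

A bond's progress is the share made of its change in Wiberg bond order from end to end of the path; the energies, electronic, in the gas phase, at B3LYP-D3(BJ)/def2-SVP, count from the complex of the two partners.

This step's barrier is 12.1 kcal/mol and its reaction energy -51.7 kcal/mol.

At the saddle point C6-C9 measures 2.19 Å (bond order 0.33) and C4-N3 measures 2.43 Å (bond order 0.22).

On the mean the two forming bonds have come 28% of their way at the saddle point; the 31 steps of its class computed alike show a median of 26%, eight of ten between 25% and 27%: this step lies at the upper edge of that span, within a point of its end.

Cut in two at their median reaction energy, -57.1 kcal/mol, these steps stand so: the more downhill half has its saddle points at a median of 26%, the other half at 27%: within a point of each other: in this class the two halves do not part; this step is of the less downhill half.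

Three classes, computed alike and ordered by their median reaction energies, each with that median and, behind it, the median of how far the bonds have come at its saddle points: this step's class, 31 steps: -57.1 kcal/mol, 26%; a retro-Diels-Alder loss of dinitrogen from a 3,6-dihydropyridazine to a diene, 337 steps: -31.5 kcal/mol, 39%; a loss of carbon monoxide from a pyrrole-2,3-dione to an imidoylketene, 182 steps: +37.8 kcal/mol, 74%.

A next step of this step's class has one point to allow for around the class's median: eight of ten or more of its steps keep within that. At the more reliable ωB97M-V/def2-TZVP the median reaction energy for the loss of carbon monoxide from a pyrrole-2,3-dione to an imidoylketene would be about +29 kcal/mol in place of +37.8 kcal/mol.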